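`FC(F)(F)[C:8]#[N+:4][S-:9].C1C[C:3](=[O:1])CCO1`

Two bonds have to be made, C8-O1 and S9-C3, in the reaction `FC(F)(F)[C:8]#[N+:4][S-:9].C1C[C:3](=[O:1])CCO1>>FC(F)(F)[C:8]1=[N:4][S:9][C:3]2(CCOCC2)[O:1]1`. As drawn, from left to right, this step is a 1,3-dipolar cycloaddition of a nitrile sulfide to a carbonyl group. The nitrile sulfide is a chain of C8, N4 and S9, with a formal positive charge on N4 and a formal negative charge on S9, and C8 carries the trifluoromethyl group. The carbonyl partner is a six-membered cyclic ketone whose ring holds one oxygen atom opposite C3; two ring methylene groups flank C3, and O1 is its carbonyl oxygen. No bond has to be broken. The chain closes onto the carbonyl group as a five-membered ring of C8, N4, S9, C3 and O1. O1-C3 drops to a single bond. C8-N4, drawn triple in the nitrile sulfide, stands as a double bond in the product, where both formal charges are absent. C3 belongs to the new five-membered ring and to the six-membered ring, and bears O1 and S9 beside its two methylene groups. All barriers rest on electronic energies from B3LYP-D3(BJ)/def2-SVP; the zero of every barrier is the separated molecules; every structure stays as optimised in the gas phase; a solvent model changes the energy alone. For this step a barrier of 3.8 kcal/mol in the gas phase stands beside one of 6.3 kcal/mol in a conductor-like polarizable continuum model of acetonitrile: the change of medium shifts the barrier by +2.5 kcal/mol. Among the steps counted for the class, 49 in all, a median shift of +3.8 kcal/mol is found, and a span of +2.1 kcal/mol to +5.4 kcal/mol for eight of ten; this step, itself counted, lies within that span. With a further step of the class in view, to get the barrier in the conductor-like model of acetonitrile, add 3.8 kcal/mol to the one in the gas phase; the margin on that is 1.7 kcal/mol, the farthest that the span runs from its median; the margin is as wide as the shift scatters in the class and says nothing of a model's accuracy. For the step at hand, 3.8 kcal/mol plus 3.8 kcal/mol gives 7.6 kcal/mol; the barrier computed in the conductor-like model of acetonitrile is 6.3 kcal/mol, and that leaves 1.3 kcal/mol, inside the margin; had nothing been added, 2.5 kcal/mol would lie between the two.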